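`FC(F)(F)c1cccc([C:4]#[N+:3][O-:2])c1.C[C:1]#[C:7]Br`

Five atoms make up the ring in which the bonds of this step change: C4, N3 and O2 from one partner, C1 and C7 from the other. The reaction as drawn is `FC(F)(F)c1cccc([C:4]#[N+:3][O-:2])c1.C[C:1]#[C:7]Br>>C[c:1]1[o:2][n:3][c:4](-c2cccc(C(F)(F)F)c2)[c:7]1Br`. As drawn, from left to right, this step is a 1,3-dipolar cycloaddition of a nitrile oxide to an alkyne. In `[O-:2][N+:3]#[C:4]c1cccc(C(F)(F)F)c1` the carbon C4 carries the aryl ring with its trifluoromethyl group and is joined by a triple bond to N3, which is drawn positive; N3 is joined in turn to O2, which is drawn negative. In `C[C:1]#[C:7]Br` a triple bond joins C1, which carries the methyl group, to C7, which carries the bromine.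

Comparing the two sides of the drawing, two bonds form: C4-C7 and O2-C1. The alkyne has different groups on its two carbons, so the drawing fixes which end meets which: the oxygen O2 goes to the methyl-bearing C1, and C4 goes to the bromine-bearing C7. In `C[c:1]1[o:2][n:3][c:4](-c2cccc(C(F)(F)F)c2)[c:7]1Br` the five atoms stand as one ring, in the sequence C1, O2, N3, C4, C7, and each substituent remains on the atom that carried it. C4-N3, N3-O2 and C7-C1 remain as bonds of that ring.

The setting, unless another is named: electronic energy, B3LYP-D3(BJ)/def2-SVP, the gas phase, with a barrier measured from the complex of the two partners. The charges are IAO charges and the bond orders are of Wiberg's kind, in the IAO basis. Following the path from the reactant end, the atoms to look at are C4 and C7 on one side of the ring, O2 and C1 on the other. 1% into the stretch of the path in which the bonds change, the electronic energy at B3LYP-D3(BJ)/def2-SVP in the gas phase stands at 14.7 kcal/mol above the complex of the two partners; C4-C7 is 2.57 Å long (bond order 0.07), O2-C1 is 2.51 Å long (0.06).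

Where does the transition state lie? 23% of the stretch of the path in which the bonds change lies before the transition state. How far have the two forming bonds come at that point? The two forming bonds have made 18% of their change in bond order at the transition state, on average: by that measure (under 40% early, over 60% late) it is early; where it lies on the way, in per cent of the stretch, is another measure. How high is the transition state? The climb comes out as a barrier of 19.3 kcal/mol above the complex of the two partners, in electronic energy at B3LYP-D3(BJ)/def2-SVP in the gas phase. Beside it stands a barrier of 21.1 kcal/mol above the complex of the two partners, in electronic energy at ωB97M-V/def2-TZVP//B3LYP-D3(BJ)/def2-SVP in the gas phase. The path has a single stage.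

Now C4-C7 and O2-C1 once again. 96% into the stretch of the path in which the bonds change, the electronic energy at B3LYP-D3(BJ)/def2-SVP in the gas phase stands at 56.9 kcal/mol below the complex of the two partners; C4-C7 is 1.50 Å long (bond order 1.14), O2-C1 is 1.49 Å long (1.02). The path goes on beyond the point at 96% of that stretch: the energy there is still 19.1 kcal/mol above the minimum at the product end of the path. The calculation finds a reaction energy of -76.0 kcal/mol between the minima at the two ends of the path, in electronic energy at B3LYP-D3(BJ)/def2-SVP in the gas phase.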